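The thiazole, the pyrrole, the sulfonamide arm and the isoxazole keep all their connections on both sides of the step, and the piperidine ring keeps its methyl. I draw it once: `S(=O)(Nc1noc(c1)C)(c1cc(n(C)c1C)-c1s[c:6]([c:2](C)n1)[C:5](=[O:1])[N:4]1[CH2:3]CC(C[CH2:7]1)C)=O`. I read the moving part as C5-N4, which joins the carbonyl carbon to the piperidine nitrogen. No bond forms or breaks: this is a turn about the carbon-nitrogen bond in a tertiary amide. On N4 sit the ring carbons C3 and C7, and C5 carries O1 and the thiazole carbon C6. The source of both energies and geometries is OrbMol v2, a neural network potential.

The forecaster saw the axis as a link with partial double-bond character, fed by the nitrogen lone pair, and reasoned that breaking this overlap set most of the barrier. C3 and C7 were equivalent by constitution and the far methyl lay on the local mirror plane, so swapping them across the carbonyl seemed to give the same conformer or its mirror image, with only remote noise from the sulfonamide arm. The forecaster then saw the methyl on C2 crowding the piperidine and turning the thiazole out of the amide plane, which left the carbonyl freer to accept the lone pair. Ground-state strain seemed to trim the barrier a little and the electron-poor ring to add a little, and the two were judged to cancel. With no surroundings to stabilise the polar ground state, the forecaster settled on a barrier typical of a hindered aryl tertiary amide. At the saddle, the nitrogen was pictured as pyramidalising and the axis as stretching toward a single bond.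

Now I turn to the calculation. Gas-phase electronic energy is meant, measured from the starting form. The path holds a climb of 11.6 kcal/mol to the saddle point. The path started from a single initial conformer. The second minimum sits 1.8 kcal/mol above the first. That leaves a return barrier of 9.8 kcal/mol. On the barrier the forecaster gave 14.5 kcal/mol, which is 2.9 kcal/mol too high. For the end minus the start the guess was 0.0 kcal/mol, 1.8 kcal/mol too low. The potential approximates ωB97M-V/def2-TZVPD.

Now I follow the two ring carbons. In the first minimum C7 stands on the side of O1, and in the second minimum C3 does. C7 and C3 are alike in the drawing, so any gap between the ends comes from the shape of the rest. The torsion angle O1-C5-N4-C7 reads 63° at the transition state, against about 10° in the first minimum and about -175° in the second minimum. The torsion angle O1-C5-N4-C3 reads -62° at the saddle, against about -160° in the first minimum and about -10° in the second minimum. At the saddle point both groups on N4 lean toward O1, one on each face of the carbonyl plane.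

I go to the axis itself. C5-N4 is 1.44 Å at the saddle, against 1.36 Å in the first minimum and 1.36 Å in the second minimum. The forecast of 1.44 Å for the axis at the saddle point met the computed value. The total of the bond angles around N4 moves from 359° through about 335° at the saddle point to 359°. C6-C5 turns as well on the way. The twist about C6-C5 (zero when flat) is about 40° in the first minimum, about 5° in the transition structure and about 80° in the second minimum. C5-C6 comes to 1.46 Å at the saddle, against 1.49 Å in the first minimum and 1.50 Å in the second minimum. Just one of the two paths over the top was followed.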